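Which groups sit on the reacting atoms of this step? The drawing carries them: `[H]/N=[CH:2]/C=C.[H]/N=[CH:6]\[O:8]C>>C[OH:8].[H]/N=[CH:6]\[C:2](C=C)=N/[H]`.

The steps classed with this one are steps that start from two molecules, taken from a public data set and computed anew; they share one pattern of bonds with it: a carbon-carbon bond forms, a hydrogen-oxygen bond forms, a carbon-hydrogen bond breaks and a carbon-oxygen bond breaks. The class takes in which changing bonds share an atom and leaves out all else in a structure; in size the members go up to 10 non-hydrogen atoms.

What is each molecule? One molecule, `[H]/N=[CH:2]/C=C`, is an imine: C2 is doubly bonded to a nitrogen that bears a hydrogen, and C2 also carries H2 and a vinyl group. The other molecule, `[H]/N=[CH:6]\[O:8]C`, is an imidate: C6 is doubly bonded to a nitrogen that bears a hydrogen, and C6 also carries a hydrogen and O8. O8 in turn bears a methyl group.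

Which bonds change? C2-H2 breaks and C6-O8 breaks. C6-C2 forms and O8-H2 forms.

What shape do the reacting atoms take? At the saddle point, C2, H2, O8 and C6 form a ring of four atoms.

What is new in the products? The new C6-C2 bond joins two imine carbons in `[H]/N=[CH:6]\[C:2](C=C)=N/[H]`: C2 now bears C6, its nitrogen and the vinyl group, while C6 bears C2, its nitrogen and a hydrogen. The new O8-H2 bond gives methanol, `C[OH:8]`, in which O8 bears the former H2 and the methyl group.

Geometries from B3LYP-D3(BJ)/def2-SVP; on them electronic energies in the gas phase, barriers from the separated molecules.

From B3LYP/def2-SVP to B3LYP-D3(BJ)/def2-SVP this step's barrier goes from 83.5 kcal/mol to 77.8 kcal/mol: by -5.7 kcal/mol. The class's own record, 72 steps computed alike: a median move of -5.5 kcal/mol, eight of ten from -7.0 kcal/mol to -4.1 kcal/mol: this step lies inside that span. What carries over to a next step computed alike is the barrier at B3LYP/def2-SVP plus the class's median, with an allowance of 1.5 kcal/mol, as an estimate of the barrier at B3LYP-D3(BJ)/def2-SVP: of the steps counted, eight of ten or more bear that out. For this step the sum of 83.5 kcal/mol and the median is 78.0 kcal/mol; the barrier at B3LYP-D3(BJ)/def2-SVP is 77.8 kcal/mol, 0.2 kcal/mol away, within the allowance; without the median the distance is 5.7 kcal/mol. This step is itself among the 72 steps counted.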